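Here is today's step, as drawn: `FC(F)(F)[C:7]#[N+:1][S-:8].C1CC[C:3](=[O:2])C1>>FC(F)(F)[C:7]1=[N:1][S:8][O:2][C:3]12CCCC2`. What sits at the reacting atoms? C7 carries a trifluoromethyl group and has N1 beside it, with S8 bonded to N1; C3 carries the oxygen O2 and two methylene carbons of its ring. As drawn, from left to right, this step is a 1,3-dipolar cycloaddition of a nitrile sulfide to a carbonyl group. This way round is one of two ways in which these two partners could add; calculation alone does not settle which way such partners take in an experiment. Now take each molecule in turn. On the left you have the nitrile sulfide `FC(F)(F)[C:7]#[N+:1][S-:8]`, with a formal plus charge on N1 and a formal minus charge on S8, and you have the ketone `[O:2]=[C:3]1CCCC1`. What is that ketone? It is cyclopentanone, a five-membered carbon ring with one carbonyl group. On the right you have a single molecule, `FC(F)(F)[C:7]1=[N:1][S:8][O:2][C:3]12CCCC2`, with no formal charges drawn. It holds two five-membered rings that share one atom. Which bonds are new? You can name two: C7-C3 forms, and S8-O2 forms. And which are gone? You find no pair of atoms parted; C3-O2 drops to a single bond, and C7-N1 drops from a triple to a double bond. The new ring holds C3, C7, N1, S8 and O2 in that order. C3 is the shared atom, with O2 and C7 on it beside its two methylene carbons. Electronic energies in the gas phase are used throughout; both levels are run on one set of geometries, from B3LYP-D3(BJ)/def2-SVP; reaction energies are differences between the separate, relaxed molecules of the two sides. The reaction energy of this step is -12.8 kcal/mol at B3LYP/def2-SVP, -21.3 kcal/mol at B3LYP-D3(BJ)/def2-SVP: a shift of -8.5 kcal/mol. Over 63 counted steps of this class, the median shift is -7.3 kcal/mol, with eight of ten between -9.4 kcal/mol and -5.6 kcal/mol; this step is not among those counted; it lies inside that span. With a further step of this class in hand, its reaction energy at B3LYP/def2-SVP less 7.3 kcal/mol stands for the one at B3LYP-D3(BJ)/def2-SVP, allowing 2.1 kcal/mol, as far as that span reaches from the median; it is the shift's spread that the margin measures: how near either level comes to the true value is another matter. Applied to this step, the rule turns -12.8 kcal/mol into -20.1 kcal/mol (less 7.3 kcal/mol); the calculation at B3LYP-D3(BJ)/def2-SVP has -21.3 kcal/mol; 1.2 kcal/mol apart, inside the margin. With the geometries unchanged, a better level, ωB97M-V/def2-TZVP, gives this step a reaction energy of -33.1 kcal/mol.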